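We begin with what is drawn on the board, `Cl[C:5]1=[CH:4]C[CH:6]=[CH:2]1.CCC(=O)/[CH:3]=[CH:1]\C>>CCC(=O)[C@@H:3]1[C@@H:6]2C[C@@H:4]([C:5](Cl)=[CH:2]2)[C@@H:1]1C`. Partner A is `Cl[C:5]1=[CH:4]C[CH:6]=[CH:2]1`, which bears C2, C4, C5 and C6, and partner B is `C/[CH:1]=[CH:3]\C(=O)CC`, which bears C1 and C3. In partner A the chlorine sits on C5, which is bonded to C4 and C2, and a methylene group links C4 and C6. In partner B the propanoyl group sits on C3 and the methyl group on C1. As drawn, from left to right, this step is a Diels-Alder reaction. Two bonds form, C4-C1 and C6-C3. C5-C2 rises to a double bond, and C4-C5, C2-C6 and C1-C3 each drop to a single bond.

That leaves us several open questions. How long are the new bonds at the saddle point, and are they equally advanced? Which partner gives electrons? What does it cost to bend each partner into shape? How high is the barrier, and where does the step end?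

Bond orders are Wiberg bond orders in the IAO basis and charges are IAO charges, at B3LYP-D3(BJ)/def2-SVP. The transition state in the calculation is exo, with the propanoyl carbonyl group s-cis to the C1-C3 double bond, and its reacting atoms form a ring of six atoms. The optimised structure has 2.06 Å for C4-C1 and 2.43 Å for C6-C3 at the transition state. Which of the two new bonds has come further? At the transition state, C4-C1 is further along than C6-C3, with a bond order of 0.46 for C4-C1 at the transition state and a bond order of 0.28 for C6-C3. And where does the saddle point lie between the two ends? The two forming bonds have made 39% of their change in bond order on average, and the saddle point is early. The path has a single stage.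

Now the electrons. Partner A has given up 0.12 e of charge at the transition state, and partner B has taken up 0.12 e of charge at the transition state. Which pair of frontier orbitals lies closer? The gap from the HOMO of partner B to the LUMO of partner A at B3LYP-D3(BJ)/def2-SVP, 5.8 eV, is larger than the gap from the HOMO of partner A to the LUMO of partner B at B3LYP-D3(BJ)/def2-SVP, 4.7 eV.

Next we turn to the cost of reaching this shape. The level is ωB97M-V/def2-TZVP//B3LYP-D3(BJ)/def2-SVP in the gas phase, the energies are given in electronic energy and a barrier is counted from the separated molecules, unless something else is named. Which partner is cheaper to bend? The electronic distortion energy of partner B at B3LYP-D3(BJ)/def2-SVP in the gas phase, 12.3 kcal/mol, is smaller than that of partner A, 16.5 kcal/mol. What do the two distorted partners gain from each other? The calculation gives an electronic interaction energy of -20.7 kcal/mol between the two distorted partners at the transition state at B3LYP-D3(BJ)/def2-SVP in the gas phase. The 16.5 kcal/mol of electronic energy to distort partner A, the 12.3 kcal/mol of electronic energy to distort partner B and the electronic interaction energy of -20.7 kcal/mol between them add up to the barrier of 8.1 kcal/mol in electronic energy above the separated molecules at B3LYP-D3(BJ)/def2-SVP in the gas phase.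

So how high is the barrier? The computed step has a barrier of 13.8 kcal/mol in electronic energy above the separated molecules at ωB97M-V/def2-TZVP//B3LYP-D3(BJ)/def2-SVP in the gas phase. And where does it end? The computed path closes with a -29.7 kcal/mol reaction energy in electronic energy between the separate, relaxed molecules of the two sides at ωB97M-V/def2-TZVP//B3LYP-D3(BJ)/def2-SVP in the gas phase.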